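The drawn reaction is `c1(cc(ccc1)Nc1nc(c([CH:6]=[O:5])s1)-c1ccncc1)C.[C:3](=O)([OH:8])[C@H]1[N:2](/[CH:7]=[CH:1]\C)CCC1>>C1CC[C@@H]([C:3](=O)[O-:8])/[N+:2]1=[CH:7]/[C@@H:1]([C@H:6]([OH:5])c1c(-c2ccncc2)nc(s1)Nc1cccc(C)c1)C`. C6 is the carbon of an aldehyde group, with O5 as its oxygen, and it sits on a thiazole ring. The ring carbon next to C6 has a pyridyl-bearing carbon as one ring neighbour, and sulfur is its other ring neighbour. In the second reactant C1 carries a methyl group and is double-bonded to C7. C7 is joined to N2, the ring nitrogen of proline. The ring carbon next to N2 bears the carboxylic acid group made up of C3, O8 and H8.

The step is an addition of a proline enamine to an aldehyde.

Between the two sides C6-C1 forms, O5-H8 forms and H8-O8 breaks. C7-C1 becomes a single bond, N2-C7 becomes double and C6-O5 drops to a single bond. In the product N2 carries a positive formal charge and O8 a negative one.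

The forecaster reasoned that the thiazole and pyridyl rings should make C6 a good electrophile, which is probably mistaken, since the arylamino group donates electrons through the thiazole to the aldehyde. The forecaster expected the proton transfer to avoid a naked alkoxide. The forecaster assumed that two large, polar partners would gain substantial stabilization on coming together. The forecaster reasoned that this association would offset much of the intrinsic barrier. For the energy of the step, a new carbon-carbon sigma bond at the expense of a carbon-oxygen pi bond should be clearly favourable. The forecaster thought that the charge separation in the product should carry a penalty. The forecaster argued that a carboxylate next to the iminium nitrogen should ease that penalty. Lost conjugation should also cost a little. On balance the forecaster concluded that the step should release energy.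

The height of the saddle point comes first, and gas-phase electronic energy is meant, counted from the isolated molecules, save where noted.

The structures and energies rest on OrbMol v2 (a neural network potential).

The calculation yields a barrier that comes to 5.8 kcal/mol in electronic energy above the separated molecules. The blind guess of 4.0 kcal/mol for the barrier in electronic energy above the separated molecules turned out 1.8 kcal/mol too low. The path was followed from a single starting conformer.

Free energy is the next kind to consider. The treatment of low modes after Grimme places the entropy of each vibration between that of a harmonic oscillator and that of a free rotor, closer to the rotor the softer the vibration, while zero-point energy and enthalpy stay harmonic. The barrier measured from the separated molecules goes up by 16.0 kcal/mol when free energy (low modes treated after Grimme, at 298 K and 1 atm) is used instead of electronic energy. The step then has a barrier that comes to 21.8 kcal/mol in free energy above the separate molecules.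

The zero of the count is a choice as well. Counting from the two partners' complex instead of the separate molecules puts 13.0 kcal/mol on the electronic barrier. That second zero gives a barrier that comes to 18.8 kcal/mol in electronic energy above the partners' complex. Free energy on the same zero shows a barrier that comes to 19.4 kcal/mol in free energy above the complex of the two partners.

What remains is the energy of the product side. This step has a -5.8 kcal/mol reaction energy in electronic energy between the separate, relaxed molecules of the two sides. The blind forecast of -9.0 kcal/mol for the reaction energy in electronic energy between the isolated, relaxed molecules of the two sides came out 3.2 kcal/mol too low. The calculation also shows a 7.2 kcal/mol reaction energy in electronic energy from one end of the path to the other (the zero here is the complex, not the isolated molecules). The potential was trained to match ωB97M-V in def2-TZVPD. To agree with DFT on similar steps, the energy of the saddle point was lowered by three tenths of a kcal/mol.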